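`C=[C:4]([O:8]C)[C:7](O)=[C:3]=[O:2]`

Two bonds carry this step: O8-C3 forms and C4-O8 breaks. In the reactant `C=[C:4]([O:8]C)[C:7](O)=[C:3]=[O:2]` the methoxy oxygen O8 is attached to C4, which also bears a terminal methylene group and is joined to C7. C7 carries a hydroxyl group and is doubly bonded to C3, and C3 is doubly bonded to O2. In the product `C=[C:4]=[C:7](O)[C:3](=[O:2])[O:8]C` the methoxy group stands on C3, which is then the carbonyl carbon of a methyl ester. C7-C3 drops to a single bond, while C7-C4 rises to a double bond, so C4 ends as the central carbon of two cumulated double bonds. The methoxy group thus moves from C4 across C7 to C3, and the whole change takes place within one molecule. At the saddle point the reacting atoms C4, C7, C3 and O8 form a ring of four atoms.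

The saddle point and the minima on both sides of it were optimised at B3LYP-D3(BJ)/def2-SVP in the gas phase, and each of the other levels is a single point on those geometries. How high is the barrier of this methoxy shift? How does the number move when the dispersion term is left out, and how when both functional and basis set are exchanged? What does the reaction energy come to in each case? One convention has to be fixed for all of the energies: unless something else is named, an energy here is an electronic energy at B3LYP-D3(BJ)/def2-SVP in the gas phase, and a barrier is counted from the minimum at the reactant end of the path.

For the climb to the four-membered saddle point the calculation finds that, with the saddle point and the minima on both sides kept as optimised at B3LYP-D3(BJ)/def2-SVP, the barrier in electronic energy above the minimum at the reactant end of the path in the gas phase comes to 36.7 kcal/mol at B3LYP-D3(BJ)/def2-SVP, 36.9 kcal/mol at B3LYP/def2-SVP and 37.8 kcal/mol at ωB97M-V/def2-TZVP.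

The energy of the allenic ester against the starting ketene is treated in the same order of levels. The geometry's own level yields a -15.7 kcal/mol reaction energy in electronic energy between the minima at the two ends of the path at B3LYP-D3(BJ)/def2-SVP in the gas phase. Next comes a -16.6 kcal/mol reaction energy in electronic energy between the minima at the two ends of the path at B3LYP/def2-SVP//B3LYP-D3(BJ)/def2-SVP in the gas phase. The third value is a -15.8 kcal/mol reaction energy in electronic energy between the minima at the two ends of the path at ωB97M-V/def2-TZVP//B3LYP-D3(BJ)/def2-SVP in the gas phase.

The shifts of the barrier against the geometry's own level remain. For the variant that lacks the dispersion term, in electronic energy in the gas phase, the change from B3LYP-D3(BJ)/def2-SVP to B3LYP/def2-SVP//B3LYP-D3(BJ)/def2-SVP moves the barrier, counted from the minimum at the reactant end of the path, by 0.2 kcal/mol, which counts as about the same. For the remaining level, in electronic energy in the gas phase, the change from B3LYP-D3(BJ)/def2-SVP to ωB97M-V/def2-TZVP//B3LYP-D3(BJ)/def2-SVP raises the barrier, counted from the minimum at the reactant end of the path, by 1.1 kcal/mol.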